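One bond has to be made and one has to be broken in `O=[C:9]=[N:6][N:7]([C:5](=O)O)[NH2:3]>>O=[C:9](/[N:6]=[N:7]/[NH2:3])[C:5](=O)O`: C5-C9 forms and N7-C5 breaks. Only the drawing is trusted here, so read it atom by atom. In the reactant N7 carries three neighbours: the amino nitrogen N3, the carboxyl carbon C5 and N6. N6 in turn belongs to the isocyanate group, whose central carbon is C9. In the product C5 is bonded to C9, still with its two oxygens, and the chain runs from C9 through N6 and N7 to N3. So C5 has to leave N7 and arrive on C9, two bonds along the chain. Count the atoms on both sides of the arrow: none is added and none is removed, so this is the isomerisation of one molecule. No hydrogen changes its atom either: N3 keeps its two, and the hydroxyl group stays on C5.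

Two drawn bonds change as well: N7-N6 rises to a double bond and N6-C9 drops to a single bond. N7-N3 is drawn single on both sides, and it stands outside the ring of four atoms, C5, N7, N6 and C9, that the transition state contains.

Before any number is accepted, its terms must be plain: the level is B3LYP-D3(BJ)/def2-SVP in the gas phase and the energies are given in electronic energy, unless something else is named; a barrier is counted from the minimum at the reactant end of the path. Charges are IAO charges and bond orders are Wiberg bond orders in the IAO basis.

Begin at C5. How firmly does N7 still hold it, and how distant is C9? At 25% of the stretch of the path in which the bonds change the electronic energy at B3LYP-D3(BJ)/def2-SVP in the gas phase is 18.7 kcal/mol above the minimum at the reactant end of the path, with C5-C9 at 2.51 Å (bond order 0.01), N7-C5 at 1.44 Å (0.97).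

Where, then, is the highest point of the path? The transition state lies at 70% of the stretch of the path in which the bonds change. What does that pass cost? The climb comes out as a barrier of 66.6 kcal/mol in electronic energy above the minimum at the reactant end of the path at B3LYP-D3(BJ)/def2-SVP in the gas phase. Beside it stands a barrier of 66.6 kcal/mol in electronic energy above the minimum at the reactant end of the path at ωB97M-V/def2-TZVP//B3LYP-D3(BJ)/def2-SVP in the gas phase.

How much of the change in C5-C9 and N7-C5 has been made at that point? The two forming and breaking bonds have made 49% of their change in bond order at the transition state, on average: by that measure (under 40% early, over 60% late) it is central; where it lies on the way, in per cent of the stretch, is another measure. And what do the two bonds look like there, in ångström and in bond order? At 70% of the stretch of the path in which the bonds change the electronic energy at B3LYP-D3(BJ)/def2-SVP in the gas phase is 66.6 kcal/mol above the minimum at the reactant end of the path, with C5-C9 at 2.01 Å (bond order 0.33), N7-C5 at 1.90 Å (0.44).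

The path runs in one stage. What is left of N7-C5 at the close of the stretch, and what has C5-C9 become? At 99% of the stretch of the path in which the bonds change the electronic energy at B3LYP-D3(BJ)/def2-SVP in the gas phase is 29.0 kcal/mol above the minimum at the reactant end of the path, with C5-C9 at 1.61 Å (bond order 0.82), N7-C5 at 2.17 Å (0.08). At 99% of that stretch the path is not yet at its end: the energy there lies 25.3 kcal/mol above the minimum at the product end of the path. The calculation gives a 3.7 kcal/mol reaction energy in electronic energy between the minima at the two ends of the path at B3LYP-D3(BJ)/def2-SVP in the gas phase.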